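What happens between these two molecules, bond by bond, and how high is the barrier in their way?

Start from the groups at the reacting atoms, in the structures as drawn: `[CH:2]#[N+:3][S-:7].C[C:1](C)=[CH:5]c1ccccc1F>>C[C:1]1(C)[CH:2]=[N:3][S:7][C@@H:5]1c1ccccc1F`. The step drawn here, read from left to right, is a 1,3-dipolar cycloaddition of a nitrile sulfide to an alkene.

The nitrile sulfide `[CH:2]#[N+:3][S-:7]` is a chain of three heavy atoms, and its one substituent is a hydrogen. C2 bears that hydrogen and is triple-bonded to N3. N3 carries a formal positive charge and is joined to S7, which carries a formal negative charge. C2 and S7 are the two ends of the chain.

The alkene `C[C:1](C)=[CH:5]c1ccccc1F` has two unlike ends. C1 bears two methyl groups and no hydrogen. C5 bears one hydrogen and a phenyl ring, and that ring has a fluorine on the carbon next to the one attached to C5. Neither alkene carbon carries a formal charge.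

Each end of the chain meets one end of the alkene: C2 pairs with C1, and S7 pairs with C5. C2-C1 forms, and S7-C5 forms. These are the two bonds that form, and no bond breaks. C1-C5 drops to a single bond. C2-N3, a triple bond in the nitrile sulfide, is a double bond in the product. The nitrogen-sulfur bond stays in place.

The product `C[C:1]1(C)[CH:2]=[N:3][S:7][C@@H:5]1c1ccccc1F` has a new five-membered ring of three carbons, one nitrogen and one sulfur. C1 now has four carbon neighbours, C2 keeps its hydrogen, and C5 is a stereocentre that holds S7, C1, its hydrogen and the fluorinated phenyl ring. N3 and S7 carry no formal charge.

In this class two molecules meet at the saddle point; level, geometries and harmonic frequencies: B3LYP-D3(BJ)/def2-SVP; ideal gases, 298.15 K, 1 atm each; barriers count from the separated molecules. Added here are the changes in zero-point energy and thermal enthalpy and the entropy term, which is minus the temperature times the change in entropy. A correction of +12.1 kcal/mol leads from 6.1 kcal/mol in electronic energy to 18.2 kcal/mol in free energy. By itself the entropy term is +11.7 kcal/mol: two molecules that moved freely are one unit at the saddle point, and that motion is now vibration. 491 reactions counted for the class: a median correction of +13.3 kcal/mol, four in five between +12.2 kcal/mol and +14.8 kcal/mol; here it lies under that range. A margin of 1.5 kcal/mol around the electronic barrier plus 13.3 kcal/mol took in at least four in five of these reactions: keep it for a further reaction. Here: 19.4 kcal/mol by the sum, 18.2 kcal/mol by the calculation: 1.2 kcal/mol apart, inside the margin; the margin is the longer of that range's two sides from the median, so a reaction beyond the end nearer the median can still lie inside it.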